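In `C[BH-:3](C)[N+:7](C1CC1)=[CH2:2]>>C[B:3](C)[N:7](C1CC1)[CH3:2]`, the bond H3-C2 has to form and the bond B3-H3 has to break. B3 carries two methyl groups and H3, with a formal negative charge; N7 carries a formal positive charge, a three-membered carbon ring and the methylene end C2. On the right of the arrow both formal charges are gone, and C2-N7 drops to a single bond. C2 ends as a methyl group on N7. As drawn, from left to right, this step is a hydride shift from boron to carbon in the Lewis adduct of a borane and an imine. The step starts from the Lewis adduct of the borane and the imine, and the B-N bond stays; the saddle point and the path are computed here for that adduct alone, in the gas phase.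

The saddle point and the minima on both sides were optimised at B3LYP-D3(BJ)/def2-SVP; every other level here is a single point on those geometries. Two questions stand open. How high is the barrier for carrying H3 from B3 to C2? And how far does that number differ from level to level?

The barrier at the level of the geometries comes first. Energies are given in electronic energy at B3LYP-D3(BJ)/def2-SVP in the gas phase and a barrier is counted from the reactant at its lowest located minimum, unless something else is named. For the passage of H3 the calculation gives a barrier of 27.7 kcal/mol at B3LYP-D3(BJ)/def2-SVP in the gas phase, in electronic energy, above the reactant at its lowest located minimum.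

What do the other levels give for this saddle point? One single point leaves the dispersion term out, and it comes to a barrier of 27.6 kcal/mol at B3LYP/def2-SVP//B3LYP-D3(BJ)/def2-SVP in the gas phase, in electronic energy, above the reactant at its lowest located minimum. Another changes the basis set and arrives at a barrier of 28.2 kcal/mol at B3LYP-D3(BJ)/def2-TZVP//B3LYP-D3(BJ)/def2-SVP in the gas phase, in electronic energy, above the reactant at its lowest located minimum. A different functional then enters, on the two basis sets in turn. On the first of them the step has a barrier of 25.9 kcal/mol at PBE0-D3(BJ)/def2-SVP//B3LYP-D3(BJ)/def2-SVP in the gas phase, in electronic energy, above the reactant at its lowest located minimum. On the second it has a barrier of 25.9 kcal/mol at PBE0-D3(BJ)/def2-TZVP//B3LYP-D3(BJ)/def2-SVP in the gas phase, in electronic energy, above the reactant at its lowest located minimum.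

How far apart do the two ends of the step lie? At the level of the geometries they stand at a reaction energy of -36.4 kcal/mol at B3LYP-D3(BJ)/def2-SVP in the gas phase, in electronic energy, between the reactant and the product, each at its lowest located minimum. Leaving the dispersion term out brings a reaction energy of -37.0 kcal/mol at B3LYP/def2-SVP//B3LYP-D3(BJ)/def2-SVP in the gas phase, in electronic energy, between the reactant and the product, each at its lowest located minimum. The change of basis set brings a reaction energy of -35.0 kcal/mol at B3LYP-D3(BJ)/def2-TZVP//B3LYP-D3(BJ)/def2-SVP in the gas phase, in electronic energy, between the reactant and the product, each at its lowest located minimum. The different functional has a reaction energy of -38.0 kcal/mol at PBE0-D3(BJ)/def2-SVP//B3LYP-D3(BJ)/def2-SVP in the gas phase, in electronic energy, between the reactant and the product, each at its lowest located minimum on its first basis set and a reaction energy of -36.6 kcal/mol at PBE0-D3(BJ)/def2-TZVP//B3LYP-D3(BJ)/def2-SVP in the gas phase, in electronic energy, between the reactant and the product, each at its lowest located minimum on its second.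

That leaves the barrier once more, level by level, and the size of each shift. Take the first single point: at B3LYP-D3(BJ)/def2-SVP, in electronic energy, the D3(BJ) dispersion term moves the barrier, counted from the reactant at its lowest located minimum, by 0.1 kcal/mol: the two values count as about the same. Turning to the change of basis set, with B3LYP-D3(BJ)/def2-SVP as the reference, B3LYP-D3(BJ)/def2-TZVP//B3LYP-D3(BJ)/def2-SVP moves the barrier, counted from the reactant at its lowest located minimum, by no more than 0.5 kcal/mol, in electronic energy in the gas phase: the two values count as about the same. For the different functional on its first basis set, with B3LYP-D3(BJ)/def2-SVP as the reference, PBE0-D3(BJ)/def2-SVP//B3LYP-D3(BJ)/def2-SVP gives a barrier, counted from the reactant at its lowest located minimum, that is 1.8 kcal/mol lower, in electronic energy in the gas phase. On its second basis set, with B3LYP-D3(BJ)/def2-SVP as the reference, PBE0-D3(BJ)/def2-TZVP//B3LYP-D3(BJ)/def2-SVP gives a barrier, counted from the reactant at its lowest located minimum, that is 1.8 kcal/mol lower, in electronic energy in the gas phase.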